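In `C[CH:1]=[O:6]` the reacting carbon C1 bears a methyl group and one hydrogen and is doubly bonded to O6. In `[H]/N=[CH:3]\[CH3:7]` the carbon C3 is doubly bonded to a nitrogen that carries a hydrogen of its own; C3 also holds H3 and is joined to C7, a methyl carbon, one of whose hydrogens is H7.

What has to happen to reach `C[CH2:1][OH:6]` and `[CH2:7]=[C:3]=N`? Two hydrogens leave the imine and arrive on the aldehyde. C1-H3 forms and H3-C3 breaks. O6-H7 forms and C7-H7 breaks. C1-O6 drops to a single bond, and C7-C3 rises to a double bond, so that C3 ends up doubly bonded on both sides.

Which atoms take part at the saddle point? They are C1, O6, H7, C7, C3 and H3, and there the reacting atoms form a ring of six.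

How high is the climb to that ring, and how does the answer move when the same structures are handed to another level? An energy needs its convention, and for everything below the level is B3LYP-D3(BJ)/def2-SVP in the gas phase and the energies are given in electronic energy, unless something else is named; a barrier is counted from the separated molecules.

What does the level of the geometries itself give? The calculation puts the saddle point at a barrier in electronic energy above the separated molecules at B3LYP-D3(BJ)/def2-SVP in the gas phase that comes to 50.4 kcal/mol. For the products it gives a reaction energy in electronic energy between the separate, relaxed molecules of the two sides at B3LYP-D3(BJ)/def2-SVP in the gas phase that comes to 19.1 kcal/mol.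

What remains when the dispersion term is left away? The calculation then gives a barrier in electronic energy above the separated molecules at B3LYP/def2-SVP//B3LYP-D3(BJ)/def2-SVP in the gas phase that comes to 54.1 kcal/mol. As for the term itself, at B3LYP-D3(BJ)/def2-SVP, in electronic energy, the D3(BJ) dispersion term lowers the barrier, counted from the separated molecules, by 3.7 kcal/mol. The two sides of the reaction are then separated by a reaction energy in electronic energy between the separate, relaxed molecules of the two sides at B3LYP/def2-SVP//B3LYP-D3(BJ)/def2-SVP in the gas phase that comes to 18.9 kcal/mol.

What does the third level make of the same stationary points? Here the calculation gives a barrier in electronic energy above the separated molecules at ωB97M-V/def2-TZVP//B3LYP-D3(BJ)/def2-SVP in the gas phase that comes to 58.7 kcal/mol. For the products it gives a reaction energy in electronic energy between the separate, relaxed molecules of the two sides at ωB97M-V/def2-TZVP//B3LYP-D3(BJ)/def2-SVP in the gas phase that comes to 17.6 kcal/mol. And how does this barrier stand against that of the geometries' own level? According to the calculation, going from B3LYP-D3(BJ)/def2-SVP to ωB97M-V/def2-TZVP//B3LYP-D3(BJ)/def2-SVP, in electronic energy in the gas phase, raises the barrier, counted from the separated molecules, by 8.3 kcal/mol.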